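Bonds to make and break come first, in `Fc1ccccc1[S@@:5](=[O:1])[S:3][CH:6]1CCCC1>>Fc1ccccc1[S:5][OH:1].C1CC[C:6](=[S:3])C1`: H6-O1 forms, while H6-C6 and S3-S5 break.

The step drawn here, read from left to right, is a syn elimination of a thiosulfinate over five centres, giving a thiocarbonyl compound and a sulfenic acid.

What is the reactant, `[O:1]=[S@@:5]([S:3][CH:6]1CCCC1)c1ccccc1F`? S5 is a stereocentre as drawn and carries three groups: O1 by a double bond, S3 by a single bond, and a benzene ring with a fluorine on the carbon next to the one bonded to S5. S3 joins S5 to C6, a carbon of a saturated ring of five carbon atoms. C6 bears H6 as its one hydrogen.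

How does H6 reach O1? The step carries H6 from C6 to O1, across the chain that runs through S3 and S5. At the saddle point the reacting atoms H6, O1, S5, S3 and C6 form a ring of five atoms.

What is new in the two products? In the sulfenic acid `[OH:1][S:5]c1ccccc1F`, S5-O1 drops to a single bond, O1 now bears the former H6, and S5 has two single bonds, one to O1 and one to the fluorinated ring. In the thiocarbonyl compound `[S:3]=[C:6]1CCCC1`, C6-S3 rises to a double bond, C6 bears no hydrogen, and S3 is a terminal atom bonded to C6 alone.

Barriers from the reactant at its lowest located minimum, in electronic energy, in the gas phase, on geometries optimised at B3LYP-D3(BJ)/def2-SVP. +12.6 kcal/mol: by so much this step's barrier moves from B3LYP-D3(BJ)/def2-SVP, 15.7 kcal/mol, to ωB97M-V/def2-TZVP, 28.3 kcal/mol. That move has a median of +10.6 kcal/mol in its class (96 steps computed alike) and runs from +9.5 kcal/mol to +11.8 kcal/mol in eight of ten: this step lies over the upper end of that span. The ωB97M-V/def2-TZVP barrier of a next step computed alike is estimated from its B3LYP-D3(BJ)/def2-SVP barrier by adding the class's median, and 1.2 kcal/mol is the allowance: of the steps counted, eight of ten or more bear that out. Left as it stands, this step's 15.7 kcal/mol at B3LYP-D3(BJ)/def2-SVP lies 12.6 kcal/mol from its barrier at ωB97M-V/def2-TZVP; with the median added the sum reads 26.3 kcal/mol and misses by 2.0 kcal/mol: outside the allowance. None of the 96 steps counted is this step.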